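`CC(=O)[CH:8]=[N+:2]=[N-:1].c1coc([C:4]#[CH:6])n1>>CC(=O)[C@H:8]1[N:2]=[N:1][CH:6]=[C:4]1c1ncco1`

`CC(=O)[CH:8]=[N+:2]=[N-:1].FC(F)[C:4]#[CH:6]>>CC(=O)[C@@H:8]1[N:2]=[N:1][CH:6]=[C:4]1C(F)F`

The two reactions shown share their class: either one, taken from left to right as drawn, is a 1,3-dipolar cycloaddition of a diazo compound to an alkyne.

The oxazol-2-yl member carries an oxazol-2-yl ring on C4 where the difluoromethyl member carries a difluoromethyl group; this is the single change between the two. On the left-hand side of each stand two separate molecules: the diazo compound, whose chain C8, N2, N1 bears an acetyl group on C8, and an alkyne whose triple bond joins C4 to C6, with a hydrogen on C6. On the right-hand side stands one molecule, built on a five-membered ring of C8, N2, N1, C6 and C4. Two new bonds are present there, C8-C4 and N1-C6, and they close the ring. No pair of atoms bonded on the left-hand side is separated on the right-hand side. C8-N2, a double bond on the left-hand side, is a single bond on the right-hand side, and C4-C6, a triple bond on the left-hand side, is a double bond in the ring. The formal charges on N2 and N1 are gone from the right-hand side. The changed group sits on an atom whose bonds change, C4: on the left-hand side at one end of the triple bond, on the right-hand side on the ring carbon that holds the new bond to C8.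

What is compared throughout is the reaction energy at B3LYP-D3(BJ)/def2-SVP in the gas phase; a difference of 1.0 kcal/mol or less is too close to call; above that, the lower reaction energy is the more negative or less positive one; for both members the reaction energy is taken between the separate, relaxed molecules of the two sides, right-hand side less left-hand side; the structures of reactants and products were optimised once, at B3LYP-D3(BJ)/def2-SVP, and their harmonic frequencies come from that level too; the conditions behind a free energy are an ideal gas at 1 atm for each molecule, and 298.15 K; a product that is one molecule has less free motion than the two reactants had, and only the free energy counts that loss of entropy.

In electronic energy the reaction energy of the oxazol-2-yl member is -51.2 kcal/mol and that of the difluoromethyl member -51.9 kcal/mol; with a difference of 0.7 kcal/mol no lower member is named.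

The oxazol-2-yl member has a reaction energy of -33.5 kcal/mol in free energy, the difluoromethyl member one of -34.6 kcal/mol: the difluoromethyl member is lower in reaction energy by 1.1 kcal/mol.

The difference, the difluoromethyl member's reaction energy less the oxazol-2-yl member's, is what a formal exchange would cost or give: the difluoromethyl member's reaction forwards together with the oxazol-2-yl member's backwards.

As the kind of energy changes, the oxazol-2-yl member's reaction energy shifts by +17.7 kcal/mol, the difluoromethyl member's by +17.3 kcal/mol; the difference between the two changes by 0.4 kcal/mol, from -0.7 kcal/mol to -1.1 kcal/mol.

The count for this class covers 566 pairs built from 491 reactions: one reaction energy shifts by 17.7 kcal/mol and a pair's difference by 0.6 kcal/mol (median sizes); in eight pairs out of ten the difference changes by 1.3 kcal/mol at most; of 448 pairs with a lower member in electronic energy, that member is still the lower in free energy in 392, the other one in none, and the call is too close in 56; the pairs counted for the class include this pair.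

If a pair is a new one of this class, the difference in free energy can be put equal to the one in electronic energy, a rule that is off by 1.3 kcal/mol or less eight times out of ten; the ranking is kept in 392 of 448 ranked pairs; a difference changes by 0.6 kcal/mol in the median, a reaction energy on its own shifts by 17.7 kcal/mol: at least twice as much; the 1.3 kcal/mol reflects how the differences scatter, not how accurate the harmonic treatment is.

Held against that rule, this pair's difference changes by 0.4 kcal/mol, within the rule's 1.3 kcal/mol; and a ranking is possible in free energy (the difluoromethyl member lower) but not in electronic energy.

How often such an estimate holds was counted on some computed cases of the class; for further cases it may hold less often.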